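The forecaster could see the two structures, the bonds that change, the level and the medium; it could see no number of the calculation. The reaction as drawn is `C[C:9](=[O:1])[C:4](c1ccccn1)=[C:7]=[O:10].C[C:8](C(F)(F)F)=[O:2]>>C[C:9]1=[C:4](c2ccccn2)[C:7](=[O:10])[O:2][C@:8](C)(C(F)(F)F)[O:1]1`.

As drawn, from left to right, this step is a [4+2] cycloaddition of an alpha-oxoketene with a carbonyl compound to a 1,3-dioxin-4-one.

Partner A is `C[C:9](=[O:1])[C:4](=[C:7]=[O:10])c1ccccn1`, which bears O1, C4, C7, C9 and O10, and partner B is `C[C:8](=[O:2])C(F)(F)F`, which bears O2 and C8.

Which atoms are involved? In partner A, C4 carries an acetyl group, made up of C9, O1 and a methyl group, and a pyridyl ring joined through the ring carbon next to nitrogen. C4 is also double-bonded to C7, and C7 bears O10. In partner B, C8 carries a methyl group and a trifluoromethyl group and is double-bonded to O2.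

The product holds a six-membered ring with two ring oxygens. The bonds O1-C8 and C7-O2 form. O1-C9 drops to a single bond, C4-C7 drops to a single bond, and C8-O2 drops to a single bond, while C9-C4 rises to a double bond. O10 stays on C7, and C8 ends up carrying both of its groups and both ring oxygens.

What should the two new bonds look like at the transition state? The forecaster reasoned that C7 would be highly electrophilic between O10 and the acyl-bearing C4. It reasoned that the pyridyl ring on C4 would draw further density from the ketene. It expected O2 to attack C7 first and C7-O2 to be the more advanced bond. The trifluoromethyl group on C8 should pull density from O2 and make it a weaker nucleophile, and it should also make C8 strongly electrophilic. The forecaster concluded that O1-C8 would stay close behind and that C7-O2 would be the shorter of the two.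

How high should the barrier be? The forecaster reasoned that bending the ketene at C7 and pyramidalizing C8 would cost energy. It expected the electrophilic carbons to keep the electronic part of the barrier down, and it expected the lost freedom of two molecules coming together to add to the free energy.

And where on the path should the transition state stand? The forecaster reasoned that both new bonds would be partly formed with neither near its final length, and it concluded that the transition state would be central.

Now the calculation, beginning with the lengths. Take O1-C8: the optimised structure has an O1-C8 distance of 2.10 Å at the transition state.

The forecast of 2.15 Å for O1-C8 came out 0.05 Å too long, which counts as a hit.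

For C7-O2 the calculation finds a C7-O2 distance of 2.09 Å.

The forecast of 1.85 Å for C7-O2 came out 0.24 Å too short.

The closed ring has an O1-C8 distance of 1.42 Å at the product end of the path and a C7-O2 distance of 1.38 Å.

How high is the climb, then? Unless something else is named, an energy here is a free energy (low modes after Grimme, 1 atm) at ωB97M-V/def2-TZVP on geometries from B3LYP-D3(BJ)/def2-SVP in the gas phase, and a barrier is counted from the separated molecules. The step as a whole comes with a reaction energy in free energy (low modes after Grimme, 1 atm) between the separate, relaxed molecules of the two sides at ωB97M-V/def2-TZVP//B3LYP-D3(BJ)/def2-SVP in the gas phase that comes to -8.6 kcal/mol. On the way the path passes over a barrier of 24.2 kcal/mol in free energy (low modes after Grimme, 1 atm) above the separated molecules at ωB97M-V/def2-TZVP//B3LYP-D3(BJ)/def2-SVP in the gas phase.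

The blind forecast of 27.0 kcal/mol for the barrier in free energy (low modes after Grimme, 1 atm) above the separated molecules at ωB97M-V/def2-TZVP//B3LYP-D3(BJ)/def2-SVP in the gas phase came out 2.8 kcal/mol too high.

What do the frontier orbitals of the two molecules look like? Partner A has the HOMO of partner A at -6.6 eV at B3LYP-D3(BJ)/def2-SVP and the LUMO of partner A at -1.7 eV at B3LYP-D3(BJ)/def2-SVP. Partner B has the HOMO of partner B at -7.9 eV at B3LYP-D3(BJ)/def2-SVP and the LUMO of partner B at -1.7 eV at B3LYP-D3(BJ)/def2-SVP. The gap from the HOMO of partner A to the LUMO of partner B at B3LYP-D3(BJ)/def2-SVP, 4.9 eV, is smaller than the gap from the HOMO of partner B to the LUMO of partner A at B3LYP-D3(BJ)/def2-SVP, 6.2 eV.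

How far have the bonds come at the top of the climb? The bond orders are of Wiberg's kind, in the IAO basis and the charges are IAO charges, at B3LYP-D3(BJ)/def2-SVP. The two partners carry a net charge of 0.01 e on partner A at the transition state and a net charge of -0.01 e on partner B at the transition state. The new bonds stand at an O1-C8 bond order of 0.20 at the transition state and a C7-O2 bond order of 0.20. The chain between O1 and C7 shows an O1-C9 bond order of 1.63, a C9-C4 bond order of 1.15 and a C4-C7 bond order of 1.43. Beside these stand a C8-O2 bond order of 1.65 and a C7-O10 bond order of 2.06. The two forming bonds have made 20% of their change in bond order on average, at a synchronicity of 0.98 at the transition state.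

The blind forecast that the transition state would be central does not hold: the transition state is early.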